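What exactly is "the barrier" of a step, when one saddle point can be quoted as several numbers?

Good question, and a real case makes it easier to answer. Look at the step as drawn, `COC[C@@H:7]1[CH:1]=[C:9](OC)[C:8]1=O>>COC/[CH:7]=[CH:1]/[C:9](OC)=[C:8]=O`: C8-C7 breaks, C8-C9 rises to a double bond, C1-C7 rises to a double bond and C9-C1 drops to a single bond. C8 carries the carbonyl oxygen, C9 the methoxy group and C7 the methoxymethyl group. The four-membered ring on the left is an open chain on the right. Nothing is added or lost, and both sides hold the same atoms.

As drawn, from left to right, this step is an electrocyclic ring opening of a cyclobutenone to a vinylketene.

So there are three things to ask of this one saddle point. How high does it stand above the reactant? From which starting point is that height counted? And how does the figure respond when the level of theory or the medium is changed?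

We need a convention for the count. Unless something else is named, an energy here is an electronic energy at ωB97M-V/def2-TZVP on geometries from B3LYP-D3(BJ)/def2-SVP in the gas phase, and a barrier is counted from the reactant at its lowest located minimum. With that convention, the calculation gives a 33.1 kcal/mol barrier in electronic energy above the reactant at its lowest located minimum at ωB97M-V/def2-TZVP//B3LYP-D3(BJ)/def2-SVP in the gas phase.

Now the starting point. A count can also begin at the end of the path itself, and there we arrive at a 31.7 kcal/mol barrier in electronic energy above the minimum at the reactant end of the path at ωB97M-V/def2-TZVP//B3LYP-D3(BJ)/def2-SVP in the gas phase. These two figures describe one saddle point, each from its own zero.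

Next, hold the geometries fixed and vary only the method used for the energy. On the geometries optimised at B3LYP-D3(BJ)/def2-SVP, the saddle point's and those of the minima on both sides, the barrier in electronic energy above the reactant at its lowest located minimum in the gas phase comes to 29.3 kcal/mol at B3LYP-D3(BJ)/def2-SVP, 28.6 kcal/mol at B3LYP-D3(BJ)/6-31G(d), 33.5 kcal/mol at M06-2X/6-31G(d), 32.4 kcal/mol at M06-2X/def2-TZVP and 33.1 kcal/mol at ωB97M-V/def2-TZVP.

Each of these can also be read as a shift from the level of the geometries. Begin with the pair that shares a functional: set against B3LYP-D3(BJ)/def2-SVP, B3LYP-D3(BJ)/6-31G(d)//B3LYP-D3(BJ)/def2-SVP moves the barrier, counted from the reactant at its lowest located minimum, by 0.7 kcal/mol, which counts as about the same, both in electronic energy in the gas phase. Then a new functional enters: set against B3LYP-D3(BJ)/def2-SVP, M06-2X/6-31G(d)//B3LYP-D3(BJ)/def2-SVP raises the barrier, counted from the reactant at its lowest located minimum, by 4.1 kcal/mol, both in electronic energy in the gas phase. The same functional appears once again: set against B3LYP-D3(BJ)/def2-SVP, M06-2X/def2-TZVP//B3LYP-D3(BJ)/def2-SVP raises the barrier, counted from the reactant at its lowest located minimum, by 3.1 kcal/mol, both in electronic energy in the gas phase.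

Last comes the medium around the molecule. With one continuum model, going from the gas phase to a conductor-like polarizable continuum model of acetonitrile at B3LYP-D3(BJ)/def2-SVP, in electronic energy, raises the barrier, counted from the reactant at its lowest located minimum, by 1.1 kcal/mol. With a second model of the same solvent, going from the gas phase to the SMD (solvation model based on density) continuum model of acetonitrile at B3LYP-D3(BJ)/def2-SVP, in electronic energy, raises the barrier, counted from the reactant at its lowest located minimum, by 1.5 kcal/mol. A different solvent comes next: going from the gas phase to a conductor-like polarizable continuum model of toluene at B3LYP-D3(BJ)/def2-SVP, in electronic energy, moves the barrier, counted from the reactant at its lowest located minimum, by 0.6 kcal/mol, which counts as about the same.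

Where does the step lead? The step shows a reaction energy in electronic energy between the minima at the two ends of the path at B3LYP-D3(BJ)/def2-SVP in the gas phase that comes to 10.2 kcal/mol. The path ends with a reaction energy in electronic energy between the minima at the two ends of the path at ωB97M-V/def2-TZVP//B3LYP-D3(BJ)/def2-SVP in the gas phase that comes to 12.2 kcal/mol.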